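What sits on the reacting atoms? In the five-membered ring of `COc1ccc(-[c:4]2[n:7][n:9][n:1](C)[n:6]2)o1`, C4 carries a furan ring with a methoxy group, N1 carries a methyl group, and N6 joins the two. N7 and N9 carry no substituent. The step as drawn is `COc1ccc(-[c:4]2[n:7][n:9][n:1](C)[n:6]2)o1>>COc1ccc([C:4]#[N+:6][N-:1]C)o1.[N:7]#[N:9]`. As drawn, from left to right, this step is a loss of dinitrogen from a 2,5-disubstituted tetrazole to a nitrile imine. C4-N7 and N1-N9 break. N7 and N9 leave as `N#N`, and C4, N6 and N1 make up the chain of `C[N-][N+]#Cc1ccc(OC)o1`.

What might such a split cost? The forecaster reasoned that the ring would have to give up its aromatic stabilization and stretch two bonds at once before the triple bond of dinitrogen could compensate. It thought the methyl group and the furan ring would ease this slightly. And how might the two sides compare? The forecaster argued that losing dinitrogen would be a strong driving force, but it thought the charge-separated nitrile imine would lie high in energy. It expected the ring to remain the more stable side in electronic energy, and it thought conjugation with the furan ring would keep the climb from being worse.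

Before any height can be quoted, the convention needs stating: the level is ωB97M-V/def2-TZVP//B3LYP-D3(BJ)/def2-SVP in the gas phase and the energies are given in electronic energy, unless something else is named; a barrier is counted from the reactant at its lowest located minimum. The saddle point stands at a barrier of 50.7 kcal/mol in electronic energy above the reactant at its lowest located minimum at ωB97M-V/def2-TZVP//B3LYP-D3(BJ)/def2-SVP in the gas phase. The blind forecast of 41.0 kcal/mol for the barrier in electronic energy above the reactant at its lowest located minimum at ωB97M-V/def2-TZVP//B3LYP-D3(BJ)/def2-SVP in the gas phase was 9.7 kcal/mol too low.

What has to be known next is what vibrations do to that figure. Zero-point energy is the vibrational energy a molecule keeps even in its lowest state. Going from electronic energy to electronic energy with zero-point energy at B3LYP-D3(BJ)/def2-SVP in the gas phase lowers the barrier, counted from the reactant at its lowest located minimum, by 3.9 kcal/mol. The saddle point then stands at a barrier of 46.8 kcal/mol in electronic energy with zero-point energy above the reactant at its lowest located minimum at ωB97M-V/def2-TZVP//B3LYP-D3(BJ)/def2-SVP in the gas phase. Enthalpy comes next, with a barrier of 47.5 kcal/mol in enthalpy above the reactant at its lowest located minimum at ωB97M-V/def2-TZVP//B3LYP-D3(BJ)/def2-SVP in the gas phase. Going from electronic energy to enthalpy at B3LYP-D3(BJ)/def2-SVP in the gas phase lowers the barrier, counted from the reactant at its lowest located minimum, by 3.2 kcal/mol.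

And in free energy? The calculation places the saddle point at a barrier of 45.7 kcal/mol in free energy (harmonic, 1 atm) above the reactant at its lowest located minimum at ωB97M-V/def2-TZVP//B3LYP-D3(BJ)/def2-SVP in the gas phase. Going from electronic energy to free energy (harmonic, 1 atm) at B3LYP-D3(BJ)/def2-SVP in the gas phase lowers the barrier, counted from the reactant at its lowest located minimum, by 5.0 kcal/mol. How much hangs on the treatment of the low modes? That treatment gives a barrier of 46.0 kcal/mol in free energy (low modes after Grimme, 1 atm) above the reactant at its lowest located minimum at ωB97M-V/def2-TZVP//B3LYP-D3(BJ)/def2-SVP in the gas phase. What of the standard state? The two values there are a barrier of 45.7 kcal/mol in free energy (harmonic, 1 M) above the reactant at its lowest located minimum at ωB97M-V/def2-TZVP//B3LYP-D3(BJ)/def2-SVP in the gas phase and a barrier of 46.0 kcal/mol in free energy (low modes after Grimme, 1 M) above the reactant at its lowest located minimum at ωB97M-V/def2-TZVP//B3LYP-D3(BJ)/def2-SVP in the gas phase.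

From where is the count made? The minimum at the reactant end of the path is a starting point of its own, and from it the climb comes to a barrier of 49.9 kcal/mol in electronic energy above the minimum at the reactant end of the path at ωB97M-V/def2-TZVP//B3LYP-D3(BJ)/def2-SVP in the gas phase.

Where does the step lead? The path has a reaction energy in electronic energy between the minima at the two ends of the path at B3LYP-D3(BJ)/def2-SVP in the gas phase that comes to 20.2 kcal/mol. It also has a reaction energy in electronic energy between the minima at the two ends of the path at ωB97M-V/def2-TZVP//B3LYP-D3(BJ)/def2-SVP in the gas phase that comes to 22.3 kcal/mol. The step carries a reaction energy in electronic energy between the separate, relaxed molecules of the two sides at ωB97M-V/def2-TZVP//B3LYP-D3(BJ)/def2-SVP in the gas phase that comes to 24.0 kcal/mol. The blind forecast of 19.0 kcal/mol for the reaction energy in electronic energy between the separate, relaxed molecules of the two sides at ωB97M-V/def2-TZVP//B3LYP-D3(BJ)/def2-SVP in the gas phase was 5.0 kcal/mol too low.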